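`[CH:4]#[N+:2][NH-:3].CS(=O)(=O)[C:1]#[N:8]>>CS(=O)(=O)[c:1]1[nH:3][n:2][cH:4][n:8]1`

`[CH:4]#[N+:2][NH-:3].COc1ccc(S(=O)(=O)[C:1]#[N:8])cc1>>COc1ccc(S(=O)(=O)[c:1]2[nH:3][n:2][cH:4][n:8]2)cc1`

The pair shown is made of two reactions of a single class: from left to right as drawn, a 1,3-dipolar cycloaddition of a nitrile imine to a cyano group each time.

Same in both the methyl member and the 4-methoxyphenyl member: the left-hand side holds the nitrile imine, with C4 triple-bonded to N2, N2 joined to N3, a formal plus charge on N2 and a formal minus charge on N3. Beside it stands a sulfonyl cyanide, whose cyano group is C1 triple-bonded to N8. The right-hand side of each reaction is one molecule, in which C1, N3, N2, C4 and N8 make up a ring of five atoms.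

Note for later: the right-hand side has two new bonds, C4-N8 and N3-C1. The triple bonds C4-N2 and N8-C1 are gone; each of these atom pairs is now linked by a ring bond. The two formal charges are gone as well.

The one changed group: the methyl member has a methyl group on the sulfonyl sulfur, and the 4-methoxyphenyl member has a 4-methoxyphenyl group there, bound through the ring carbon opposite the methoxy group. Position on the left: the sulfur is bonded to C1 of the cyano group. Position on the right: the same sulfur is bonded to C1 of the new ring. On each side the sulfur stands between the changed group and C1; the group is on no atom whose bonds change and next to none.

The four numbers rest on the structures optimised at B3LYP-D3(BJ)/def2-SVP; neither the kind of energy nor the medium changes: each number is an electronic reaction energy in the gas phase; a difference of 1.0 kcal/mol or less is too close to call; above that, the lower reaction energy is the more negative or less positive one; either member's reaction energy is a difference between the separate, relaxed molecules of the two sides: right-hand side less left-hand side.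

At B3LYP-D3(BJ)/def2-SVP the reaction energy of the methyl member is -93.2 kcal/mol and that of the 4-methoxyphenyl member -91.9 kcal/mol: a difference of 1.3 kcal/mol, and the methyl member lies lower.

The methyl member's reaction energy at ωB97M-V/def2-TZVP amounts to -93.9 kcal/mol, the 4-methoxyphenyl member's to -92.7 kcal/mol; the two differ by 1.2 kcal/mol, with the methyl member the lower.

The difference, the 4-methoxyphenyl member's reaction energy less the methyl member's, is itself a reaction energy: that of a formal exchange, the 4-methoxyphenyl member's reaction run forwards and the methyl member's run backwards.

On going from B3LYP-D3(BJ)/def2-SVP to ωB97M-V/def2-TZVP the reaction energy of the methyl member shifts by -0.7 kcal/mol, the one of the 4-methoxyphenyl member by -0.8 kcal/mol; with its sign, the difference is +1.3 kcal/mol before and +1.2 kcal/mol after the change, 0.1 kcal/mol apart.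

The count for this class covers 30 pairs built from 34 reactions: a pair's difference changes by a median of 0.6 kcal/mol, against 2.0 kcal/mol for a reaction energy alone, both as sizes; in eight pairs out of ten the change is 1.1 kcal/mol or less; ranking is possible at B3LYP-D3(BJ)/def2-SVP for 20 pairs: at ωB97M-V/def2-TZVP the ranking comes out the same in 20, opposite in none, too close to call in none; this pair was itself counted.

For a pair of the class that was not counted, the difference at B3LYP-D3(BJ)/def2-SVP serves as the estimate at ωB97M-V/def2-TZVP, to within 1.1 kcal/mol eight times out of ten; the lower member stays the lower in 20 of 20 pairs that can be ranked; the 0.6 kcal/mol of a difference compares with 2.0 kcal/mol for a reaction energy on its own: at least double; whether either level is right in itself, these counts do not say.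

Carried over unchanged, this pair's difference would be off by 0.1 kcal/mol, within the 1.1 kcal/mol allowed; at B3LYP-D3(BJ)/def2-SVP as at ωB97M-V/def2-TZVP, the lower reaction energy belongs to the methyl member.

How often such an estimate holds was counted on some computed cases of the class; for further cases it may hold less often.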